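Let's start at the board, with the first reaction as drawn: `C[BH-:2](C)[N+:4](C(F)F)=[C:7](C)C>>C[B:2](C)[N:4](C(F)F)[CH:7](C)C`. Read the left side atom by atom. B2 carries two methyl groups and the hydrogen H2, and it bears a formal negative charge. N4 bears a formal positive charge, is joined to B2, and is drawn double to C7, which carries two methyl groups of its own. On N4 sits a difluoromethyl group.

Now the second reaction: `C[BH-:2](C)[N+:4](C(F)(F)F)=[C:7](C)C>>C[B:2](C)[N:4](C(F)(F)F)[CH:7](C)C`. Can you spot the change? Swap the one hydrogen of the difluoromethyl group for fluorine and you have the trifluoromethyl member. Everything else is identical.

What must happen in both? H2 leaves B2 and ends up on C7. The H2-C7 bond forms, B2-H2 breaks, and C7-N4 drops to a single bond, in the same step. On the right, both formal charges have gone.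

And where does the varied group sit relative to all this? It sits on N4, and N4 is the neighbour of both B2 and C7, the two atoms between which H2 travels. That leaves you with some open questions. What does this one swap do to the barrier? What does it do to each bond at the transition state? And where does each reaction end?

Before the numbers, one convention: unless the sentence names something else, read every energy as electronic energy at ωB97M-V/def2-TZVP on geometries from B3LYP-D3(BJ)/def2-SVP in the gas phase and every barrier as measured from the reactant at its lowest located minimum. Now the barrier. In the calculation, from the difluoromethyl member to the trifluoromethyl member the barrier in electronic energy above the reactant at its lowest located minimum at ωB97M-V/def2-TZVP//B3LYP-D3(BJ)/def2-SVP in the gas phase goes down by 5.9 kcal/mol, from 21.4 kcal/mol to 15.5 kcal/mol.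

Next, stand at the saddle point of each member. One more convention for this part: by bond order is meant the Wiberg bond order in the IAO basis, at B3LYP-D3(BJ)/def2-SVP. Where on the path does each saddle point lie? The transition state is early in both members.

Take H2-C7, the new bond on a neighbour of N4, and then B2-H2, the bond that breaks on the other neighbour. How far has each come in the two members, and how evenly do they change? The two members are about the same in the mean share of their change in bond order that the two forming and breaking bonds have made, the share of its change in bond order that H2-C7 has made, the share of its change in bond order that B2-H2 has made and the synchronicity, all at the transition state.

Where does the step end? In the optimised structures, the reaction energy in electronic energy between the reactant and the product, each at its lowest located minimum at ωB97M-V/def2-TZVP//B3LYP-D3(BJ)/def2-SVP in the gas phase for the trifluoromethyl member, -40.8 kcal/mol, is lower than that for the difluoromethyl member, -36.4 kcal/mol.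

How far does the effect on the barrier hang on the level? As computed, the barrier in electronic energy above the reactant at its lowest located minimum at B3LYP-D3(BJ)/def2-SVP in the gas phase for the difluoromethyl member, 20.7 kcal/mol, is higher than that for the trifluoromethyl member, 14.4 kcal/mol.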